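`C[C:8]1=[CH:4][CH2:5][N:3]=[N:6]1`

Bonds that change in this step: C5-N3 breaks, and no other bond of the ring is cut. Around it the drawn bond orders shift. C5-C4 rises to a double bond, C8-C4 drops to a single bond, C8-N6 rises to a double bond. The labelled reaction is `C[C:8]1=[CH:4][CH2:5][N:3]=[N:6]1>>C[C:8](=[N+:6]=[N-:3])[CH:4]=[CH2:5]`.

Reading the reactant `C[C:8]1=[CH:4][CH2:5][N:3]=[N:6]1`: a ring built from C8, C4, C5, N3 and N6, with a methyl group on C8. C5 is the methylene carbon, held between C4 and N3. Once the link from C5 to N3 is cut, the ring is open and a chain remains. In the product `[CH2:5]=[CH:4][C:8](C)=[N+:6]=[N-:3]`, C5 is a terminal methylene end, C4 joins it to C8, and C8 carries the methyl group and the two nitrogens in a row. As drawn, N6 has a formal positive charge and N3 a formal negative one. N3 is the end atom of the chain.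

At the saddle point the reacting atoms form a ring of five atoms, the same five labels as above.

The saddle point and the minima on both sides were optimised at B3LYP-D3(BJ)/def2-SVP. Every other level is a single point on those structures.

Questions for later me. How high is the barrier to this ring opening? How far does the number differ when the level is changed? What does the dispersion term contribute?

Convention before any number: unless something else is named, an energy here is an electronic energy at B3LYP-D3(BJ)/def2-SVP in the gas phase, and a barrier is counted from the minimum at the reactant end of the path.

Shifts come before the barriers. Starting with the dispersion term: at B3LYP-D3(BJ)/def2-SVP, in electronic energy, the D3(BJ) dispersion term moves the barrier, counted from the minimum at the reactant end of the path, by 0.4 kcal/mol, which counts as about the same. Going to the other level of the set: set against B3LYP-D3(BJ)/def2-SVP, ωB97M-V/def2-TZVP//B3LYP-D3(BJ)/def2-SVP raises the barrier, counted from the minimum at the reactant end of the path, by 7.7 kcal/mol, both in electronic energy in the gas phase.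

Now the barriers themselves, same order of levels. At the geometry's own level the ring opening has a 33.5 kcal/mol barrier in electronic energy above the minimum at the reactant end of the path at B3LYP-D3(BJ)/def2-SVP in the gas phase. With the dispersion term left off, the calculation finds a 33.8 kcal/mol barrier in electronic energy above the minimum at the reactant end of the path at B3LYP/def2-SVP//B3LYP-D3(BJ)/def2-SVP in the gas phase. The remaining single point comes out as a 41.1 kcal/mol barrier in electronic energy above the minimum at the reactant end of the path at ωB97M-V/def2-TZVP//B3LYP-D3(BJ)/def2-SVP in the gas phase.

Reaction energies, again level by level. Ring to open chain costs a reaction energy of 9.6 kcal/mol in electronic energy between the minima at the two ends of the path at B3LYP-D3(BJ)/def2-SVP in the gas phase. Next in the row stands a reaction energy of 9.4 kcal/mol in electronic energy between the minima at the two ends of the path at B3LYP/def2-SVP//B3LYP-D3(BJ)/def2-SVP in the gas phase. The remaining entry is a reaction energy of 17.4 kcal/mol in electronic energy between the minima at the two ends of the path at ωB97M-V/def2-TZVP//B3LYP-D3(BJ)/def2-SVP in the gas phase.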